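Across `CS[C:4](=[S:5])[O:6][c:7]1ccccc1-c1cc(F)cc(F)c1>>CS[C:4]([S:5][c:7]1ccccc1-c1cc(F)cc(F)c1)=[O:6]`, C7-S5 forms and C7-O6 breaks. The step drawn here, read from left to right, is a 1,3 shift of an aryl group from oxygen to sulfur in O-aryl thiono compounds. The aryl ring that moves is attached through C7, and the ring carbon next to C7 carries a difluorophenyl group, with both fluorines on that outer ring. The carbon C4 keeps its methylsulfanyl group and stays bonded to both O6 and S5 in the two drawn structures; what alters there is how those bonds are drawn. In the reactant, S5 is the doubly bonded atom and O6 is the bridge to the ring. In the product, O6 is doubly bonded and S5 is the bridge. O6-C4 rises to a double bond, and C4-S5 drops to a single bond.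

The drawing alone leaves three things open. How high does the saddle point between these two minima stand? From which starting point is that height counted? And what becomes of it when the energies of the same structures are evaluated at other levels?

The level is ωB97M-V/def2-TZVP//B3LYP-D3(BJ)/def2-SVP in the gas phase, the energies are given in electronic energy and a barrier is counted from the reactant at its lowest located minimum, unless something else is named. For this shift of the aryl group, the calculation finds a barrier of 42.3 kcal/mol at ωB97M-V/def2-TZVP//B3LYP-D3(BJ)/def2-SVP in the gas phase, in electronic energy, above the reactant at its lowest located minimum. The path itself begins at a minimum of its own, and this is a second starting point. Here the saddle point carries a barrier of 42.3 kcal/mol at ωB97M-V/def2-TZVP//B3LYP-D3(BJ)/def2-SVP in the gas phase, in electronic energy, above the minimum at the reactant end of the path.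

What, then, of the level of theory? With the saddle point and the minima on both sides kept as optimised at B3LYP-D3(BJ)/def2-SVP, the barrier in electronic energy above the reactant at its lowest located minimum in the gas phase comes to 40.7 kcal/mol at B3LYP-D3(BJ)/def2-SVP, 44.3 kcal/mol at M06-2X/6-311+G(d,p), 45.8 kcal/mol at M06-2X/6-31G(d), 45.0 kcal/mol at ωB97X-D/def2-SVP and 42.3 kcal/mol at ωB97M-V/def2-TZVP. Three of these levels can also be set against the level that produced the geometries. Taking the comparisons in turn, going from B3LYP-D3(BJ)/def2-SVP to M06-2X/6-311+G(d,p)//B3LYP-D3(BJ)/def2-SVP, in electronic energy in the gas phase, raises the barrier, counted from the reactant at its lowest located minimum, by 3.6 kcal/mol. Next, going from B3LYP-D3(BJ)/def2-SVP to M06-2X/6-31G(d)//B3LYP-D3(BJ)/def2-SVP, in electronic energy in the gas phase, raises the barrier, counted from the reactant at its lowest located minimum, by 5.1 kcal/mol. Finally, going from B3LYP-D3(BJ)/def2-SVP to ωB97X-D/def2-SVP//B3LYP-D3(BJ)/def2-SVP, in electronic energy in the gas phase, raises the barrier, counted from the reactant at its lowest located minimum, by 4.3 kcal/mol.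

Where does the step lead? The path ends with a reaction energy of -11.4 kcal/mol at B3LYP-D3(BJ)/def2-SVP in the gas phase, in electronic energy, between the minima at the two ends of the path. The step shows a reaction energy of -13.5 kcal/mol at ωB97M-V/def2-TZVP//B3LYP-D3(BJ)/def2-SVP in the gas phase, in electronic energy, between the minima at the two ends of the path.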